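The ring of reacting atoms at the saddle point of `C[CH:2](N)O.C[N:4]=[N+:9]=[CH-:5]>>C[NH:4]/[N:9]=[CH:5]\[C:2](C)(N)O` has five members: C2, H2, N4, N9 and C5.

Which bonds change in this step? On the left, C2 carries a methyl group, an amino group, a hydroxyl group and H2. The second molecule is a chain of three heavy atoms, with C5 at one end, N9 in the middle and N4, which bears a methyl group, at the other. As drawn, N9 has a formal positive charge and C5 a formal negative one. On the way to the product, C2-C5 forms, C2-H2 breaks and N4-H2 forms, and N4-N9 drops to a single bond.

Where do the structures come from? The saddle point and the minima on both sides were optimised at B3LYP-D3(BJ)/def2-SVP, in the gas phase. Every other level here is a single point on those structures. Two questions remain open: how high is the barrier at each level, and how far does each single point stand from the geometry's own level?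

Start with the geometry's own level. Unless something else is named, an energy here is an electronic energy at B3LYP-D3(BJ)/def2-SVP in the gas phase, and a barrier is counted from the separated molecules. For this step the calculation finds a barrier in electronic energy above the separated molecules at B3LYP-D3(BJ)/def2-SVP in the gas phase that comes to 40.0 kcal/mol.

What do the single points give? The first keeps the basis set and leaves out the dispersion term. It gives a barrier in electronic energy above the separated molecules at B3LYP/def2-SVP//B3LYP-D3(BJ)/def2-SVP in the gas phase that comes to 45.4 kcal/mol. The second has another functional and another basis set. This one gives a barrier in electronic energy above the separated molecules at M06-2X/def2-TZVP//B3LYP-D3(BJ)/def2-SVP in the gas phase that comes to 47.9 kcal/mol.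

How large are the shifts, taken in the same order? At B3LYP-D3(BJ)/def2-SVP, in electronic energy, the D3(BJ) dispersion term lowers the barrier, counted from the separated molecules, by 5.4 kcal/mol. For the second single point, set against B3LYP-D3(BJ)/def2-SVP, M06-2X/def2-TZVP//B3LYP-D3(BJ)/def2-SVP raises the barrier, counted from the separated molecules, by 7.9 kcal/mol, both in electronic energy in the gas phase.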